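`CO[CH2:8][C:3]1([O:5][C:2](SC)=[S:9])CCCC1`

The bonds to be made and broken are H8-S9, which forms, and H8-C8 and C3-O5, which break, in the reaction `CO[CH2:8][C:3]1([O:5][C:2](SC)=[S:9])CCCC1>>CO[CH:8]=[C:3]1CCCC1.CS[C:2](=[O:5])[SH:9]`. The step drawn here, read from left to right, is a Chugaev elimination. The reactant is a cyclopentane ring in which the ring carbon C3 carries two substituents. One is O5, the oxygen that links C3 to C2; C2 also bears a methylthio group and a double bond to the sulfur S9. The other is the side-chain carbon C8, a methylene that bears a methoxy group and has H8 as one of its two hydrogens. On the product side stand two molecules. One is a cyclopentane ring whose carbon C3 is joined by a double bond to C8, and C8 now bears the methoxy group and one hydrogen: C8-C3 rises to a double bond. The other is built on C2, which bears the methylthio group, O5 and S9. H8 passes from C8 to S9, which makes S9 a thiol sulfur. O5 leaves C3, and O5-C2 rises to a double bond. C2-S9 drops to a single bond. Reaction energies are differences between the separate, relaxed molecules of the two sides; all energies are electronic energies in the gas phase; the two levels differ in how the energy is computed, not in the structures: the geometries are those of B3LYP-D3(BJ)/def2-SVP. From B3LYP-D3(BJ)/def2-SVP to ωB97M-V/def2-TZVP this step's reaction energy goes from 11.5 kcal/mol to 10.4 kcal/mol; the shift is -1.1 kcal/mol. Among the 224 steps counted for this class, the shift has its median at -2.2 kcal/mol; -3.4 kcal/mol to -0.6 kcal/mol holds eight of ten; among those counted, this step lies inside that span. For a further step in this class, its reaction energy at B3LYP-D3(BJ)/def2-SVP less 2.2 kcal/mol stands for the one at ωB97M-V/def2-TZVP, with a margin of 1.6 kcal/mol (how far that span reaches from its median); what the margin covers is the shift's spread among the counted steps, not the error of either level; 1.6 kcal/mol of margin on a median of 2.2 kcal/mol is more than half: what carries to a further step is the direction of the shift more than its size. Worked on this step, 11.5 kcal/mol less 2.2 kcal/mol makes 9.3 kcal/mol, where ωB97M-V/def2-TZVP gives 10.4 kcal/mol; the difference, 1.1 kcal/mol, is inside the margin; without the median shift the gap is the same, 1.1 kcal/mol.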